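What does it cost to make the ring in this step? Here is what is drawn: `c12cc3c(n(c(c3)C[N:3](CC)CCC[CH2:2][Br:1])C)cc2CCCc2c(O)c(c([nH]c-12)=O)C(O)=O>>C([N+:3]1(Cc2n(c3cc4CCCc5c(O)c(c([nH]c5-c4cc3c2)=O)C(O)=O)C)[CH2:2]CCC1)C.[Br-:1]`. The drawing shows a ring closure in which an amine expels bromide from its own chain.

In the reactant, N3 carries three groups: an ethyl group, a methylene linked to the fused ring system, and a four-carbon chain whose terminal carbon, C2, bears Br1. C2 has two hydrogens and one carbon neighbour besides that bromine. N3-C2 forms and C2-Br1 breaks; those are the only two bonds that change. The fused ring system, with its carboxylic acid, hydroxyl and ring carbonyl groups, holds neither of them. The drawn product has a five-membered ring around a positively charged nitrogen, and bromide stands beside it as the anion. The reactant is neutral, so the step as drawn makes a pair of opposite charges out of one uncharged molecule.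

How long are the two bonds at the transition state? The optimised structure shows lengths of 1.98 Å for N3-C2 and 2.55 Å for C2-Br1 at the transition state. On either side of it, the calculation places C2-Br1 at 1.95 Å at the reactant end and N3-C2 at 1.53 Å in the path's last minimum.

In what follows, the bond orders are of Wiberg's kind, taken from GFN2-xTB. How much bonding do the pairs N3-C2 and C2-Br1 share at the saddle point? The computed structure carries N3-C2 with a bond order of 0.37 in the transition state and C2-Br1 with a bond order of 0.51.

Now to the cost. Barriers start from the reactant-side minimum, in gas-phase free energy (Grimme's treatment of low modes, at 298 K and 1 atm), unless noted. The source of energies and coordinates is OrbMol v2 (a neural network potential). How high is the climb to that saddle point? The answer in the calculation is a barrier of 28.9 kcal/mol. And where does the step finish, with the ring and the bromide on the product side? That side stands at a reaction energy of 7.5 kcal/mol, from the first minimum to the last, where the products lie together as an ion pair. The path was followed from one starting conformer. The potential imitates ωB97M-V/def2-TZVPD. The reaction energy is uphill only because nothing solvates the ions in the gas phase: in a polar solvent such a ring closure runs downhill, to the ammonium salt.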